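Notes on one ring opening. The forecaster had the drawn structures, the list of bonds that change, the level, the medium and the question in front of it, and it had no number from the calculation. So I start where it started, with the drawing: `Fc1ccccc1[C@H:4]1[CH:7]=[CH:2][CH2:3][N:8]=[N:6]1>>Fc1ccccc1/[CH:4]=[CH:7]/[CH:2]=[CH2:3].[N:8]#[N:6]`.

The step drawn here, read from left to right, is a retro-Diels-Alder loss of dinitrogen from a 3,6-dihydropyridazine to a diene.

Reading the ring off the labels: C4, C7, C2, C3, N8 and N6 make up a six-membered ring. C4 bears the fluorophenyl ring and C3 is a plain methylene. N8-N6 is drawn as a double bond, and so is C7-C2. C4-N6 and C3-N8 break, so the ring comes apart into two molecules. N8-N6 rises to a triple bond. C4-C7 and C2-C3 each rise to a double bond, and C7-C2 drops to a single bond. The result is a carbon chain of four atoms with the aryl ring at one end, plus dinitrogen.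

The forecaster reasoned that dinitrogen would leave as an exceptionally stable fragment and that the diene would gain conjugation running on into the fluorophenyl ring. The forecaster concluded that a step this exergonic should have an early transition state. Both carbon-nitrogen bonds should be stretched at that point and still far from severed. The ring should still look largely like the reactant. The barrier should then stay below what a thermally stable ring of this kind would require.

The two breaking bonds were not expected to stretch equally. The forecaster reasoned that the aryl ring on C4 would stabilise the partial radical or allylic character developing there, while C3 as a plain methylene would offer nothing of the kind. The forecaster expected C4-N6 to be the longer bond at the transition state and expected C3-N8 to trail it.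

Now the calculation, beginning with the shape of the path. The path has a single stage.

Next, the energies. What follows is free energy (harmonic, 1 M) at ωB97M-V/def2-TZVP on geometries from B3LYP-D3(BJ)/def2-SVP in the gas phase wherever nothing else is named, with each barrier counted from the minimum at the reactant end of the path. Taking the whole step from end to end, the calculation has a -46.5 kcal/mol reaction energy in free energy (harmonic, 1 M) between the minima at the two ends of the path at ωB97M-V/def2-TZVP//B3LYP-D3(BJ)/def2-SVP in the gas phase.

How high is the climb on the way there? On the geometries optimised at B3LYP-D3(BJ)/def2-SVP, the saddle point's and those of the minima on both sides, the barrier in free energy (harmonic, 1 M) above the minimum at the reactant end of the path in the gas phase comes to 4.8 kcal/mol at B3LYP-D3(BJ)/def2-SVP, 3.1 kcal/mol at B3LYP-D3(BJ)/def2-TZVP, 9.0 kcal/mol at ωB97X-D/6-311+G(d,p), 10.7 kcal/mol at ωB97X-D/def2-SVP and 9.1 kcal/mol at ωB97M-V/def2-TZVP. The blind forecast of 24.0 kcal/mol for the barrier in free energy (harmonic, 1 M) above the minimum at the reactant end of the path at ωB97M-V/def2-TZVP//B3LYP-D3(BJ)/def2-SVP in the gas phase came out 14.9 kcal/mol too high.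

Changing the medium is a separate check on that climb, so I note it here for later. Going from the gas phase to a conductor-like polarizable continuum model of toluene at B3LYP-D3(BJ)/def2-SVP, in electronic energy, moves the barrier, counted from the reactant at its lowest located minimum, by 0.6 kcal/mol, which counts as about the same. Going from the gas phase to a conductor-like polarizable continuum model of acetonitrile at B3LYP-D3(BJ)/def2-SVP, in electronic energy, moves the barrier, counted from the reactant at its lowest located minimum, by 1.0 kcal/mol, which counts as about the same. Going from the gas phase to the SMD (solvation model based on density) continuum model of acetonitrile at B3LYP-D3(BJ)/def2-SVP, in electronic energy, raises the barrier, counted from the reactant at its lowest located minimum, by 1.6 kcal/mol.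

Then the geometry of the two bonds that break, one side of the ring at a time. On the aryl side the optimised structures show a C4-N6 distance of 1.51 Å at the reactant end of the path, then a C4-N6 distance of 1.91 Å at the transition state. The forecast of 2.15 Å for C4-N6 came out 0.24 Å too long.

The methylene side shows a C3-N8 distance of 1.50 Å at the reactant end of the path, then a C3-N8 distance of 1.69 Å at the transition state. The forecast of 1.95 Å for C3-N8 came out 0.26 Å too long.

Side by side, C3-N8 at the transition state, 1.69 Å, is shorter than C4-N6, 1.91 Å.

What does the motion across the top look like? The saddle point carries a single imaginary frequency of 461i cm-1. C4-N6 makes up 57% of the stretching of the two breaking bonds in the imaginary mode, and C3-N8 makes up 43% of the stretching of the two breaking bonds in the imaginary mode.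

Lengths alone leave out the bonds that only change their order, so the electrons come next. Here the bond orders are of Wiberg's kind, in the IAO basis and the charges are IAO charges, at B3LYP-D3(BJ)/def2-SVP. The two breaking bonds have a bond order of 0.54 for C4-N6 at the transition state and a bond order of 0.71 for C3-N8. Between the two nitrogens the calculation has a bond order of 2.31 for N8-N6. Along the carbon chain come a bond order of 1.24 for C4-C7, a bond order of 1.19 for C2-C3 and a bond order of 1.64 for C7-C2.

How far have the breaking bonds travelled at the top? C4-N6 has covered 42% of the way to its product bond order, and C3-N8 has covered 26% of the way to its product bond order. On average the two breaking bonds stand at 34% of their change in bond order, with a synchronicity of 0.76 at the transition state. The blind forecast that the transition state would be early holds: this is an early transition state.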